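Which bonds change, and between which labelled atoms, in this rearrangement? In `CC(=O)[N:4]=[S@@:3](C(F)(F)F)[CH2:9][C:5](C)=[CH2:1]>>CC(=O)[N:4]([CH2:1][C:5](C)=[CH2:9])[S:3]C(F)(F)F`, an acetyl group sits on N4, and S3 bears a trifluoromethyl group and the methylene carbon C9. As drawn, from left to right, this step is a [2,3] rearrangement of an allyl sulfilimine to an N-allyl sulfenamide. The allyl unit of the reactant runs from C9 through C5 to the terminal methylene carbon C1, and C5 also carries a methyl group. N4 is double-bonded to S3 in the reactant and has one bond to carbon, the one to the acetyl carbonyl carbon. S3 is drawn there as a stereocentre. The new bond C1-N4 forms, and C9-S3 breaks. C5-C9 rises to a double bond, which makes C9 the terminal methylene carbon of the product. C1-C5 drops to a single bond, which makes C1 the methylene carbon on nitrogen. The nitrogen-sulfur bond is drawn single in the product. N4 there is an amide nitrogen with three groups: acetyl, allyl and sulfur. S3 has two single bonds and is drawn with no stereochemistry. The barriers told here are electronic energies, all at B3LYP-D3(BJ)/def2-SVP; every structure stays as optimised in the gas phase; a solvent model changes the energy alone; barriers are heights above the reactant at its lowest located minimum. In a conductor-like polarizable continuum model of acetonitrile this step's barrier is 12.9 kcal/mol; in the SMD (solvation model based on density) continuum model of acetonitrile it is 12.2 kcal/mol, and the shift is -0.7 kcal/mol. Looking at all 70 counted steps of this class, the shift of the barrier has -0.7 kcal/mol as its median and -0.8 kcal/mol to -0.4 kcal/mol as the span of eight in ten; this step, itself counted, lies within that span. As for a further step of this class, the barrier in the conductor-like model of acetonitrile less 0.7 kcal/mol serves as the estimate of the one in the SMD model of acetonitrile, the margin being 0.3 kcal/mol (so far does the span reach from its median); the margin is on the shift alone, not on how true either model is. For the step at hand, 12.9 kcal/mol less 0.7 kcal/mol gives 12.2 kcal/mol, the very value computed in the SMD model of acetonitrile, to the tenth; with nothing taken off the gap would be 0.7 kcal/mol. On the same geometries the more reliable ωB97M-V/def2-TZVP puts this step's gas-phase barrier 10.1 kcal/mol higher than B3LYP-D3(BJ)/def2-SVP does.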